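What do the drawn structures show? Both reactants are formamides with a methyl group on nitrogen. In `O=C[N:5]([CH:8]=[O:7])[CH3:9]` the third group on N5 is a second formyl group; in `CC(C)[N:5]([CH:8]=[O:7])[CH3:9]` it is an isopropyl group. N5 is itself a reacting atom: it is bonded to the formyl carbon C8 and to the methyl carbon C9, and the varied group sits directly on it.

Which bonds change? The formyl hydrogen H8 sits on C8 and the methyl hydrogen H9 on C9. H9-H8 forms, while C8-H8, C9-H9 and N5-C8 each break. In the drawn products C9 is doubly bonded to N5, and C8 stays with O7 as carbon monoxide, with C8-O7 rising from a double to a triple bond. The formyl member reads `O=C[N:5]([CH:8]=[O:7])[CH3:9]>>[O+:7]#[C-:8].O=C[N:5]=[CH2:9].[H][H]`, the isopropyl member `CC(C)[N:5]([CH:8]=[O:7])[CH3:9]>>[O+:7]#[C-:8].CC(C)[N:5]=[CH2:9].[H][H]`. Five of the six named atoms form a ring at the transition state, and O7 lies outside it.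

What would one expect from the structures alone? The forecaster reasoned that the bond from nitrogen to C8 decides the matter. It thought that a nitrogen lone pair shared between two carbonyl groups would leave that bond weaker in the formyl member. With only one carbonyl group on nitrogen, the isopropyl member was expected to show a stiffer bond there. The forecaster argued that the second formyl group would tune the two hydrogens toward each other, and that the forming imine would gain from its neighbouring carbonyl group. It judged the donation from the isopropyl group to be the weaker effect. The forecaster expected the formyl member to have the lower barrier by a clear margin.

A word on the energies comes next: unless something else is named, an energy here is an electronic energy at ωB97X-D3/def2-TZVP in the gas phase, and a barrier is counted from the reactant as the data set optimised it. The energies at ωB97X-D3/def2-TZVP are those of the data set of Grambow, Pattanaik and Green; the set checked for each saddle point that the motion of the imaginary mode fits the bonds that change and reports no path followed down from any of them; bond orders, charges and any energy named at B3LYP-D3(BJ)/def2-SVP are ours, on the data set's geometries. On which member it is: the blind forecast that the formyl member would have the lower barrier does not hold: the barrier in electronic energy at ωB97X-D3/def2-TZVP in the gas phase (above the reactant as the data set optimised it) for the isopropyl member, 93.6 kcal/mol, is lower than that for the formyl member, 95.9 kcal/mol. For the size of the gap, the blind forecast of 3.0 kcal/mol for the gap by which the formyl member would lie below the other, both barriers taken in electronic energy at ωB97X-D3/def2-TZVP in the gas phase (above the reactant as the data set optimised it), came out 5.3 kcal/mol too large.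

How do the two barriers stand side by side? In the calculation, the barrier in electronic energy at ωB97X-D3/def2-TZVP in the gas phase (above the reactant as the data set optimised it) of the formyl member lies 2.3 kcal/mol above that of the isopropyl member.

How far have the bonds come at each saddle point? For what follows, bond orders are Wiberg bond orders in the IAO basis and charges are IAO charges, at B3LYP-D3(BJ)/def2-SVP on the data set's geometries. The varied group sits on N5, and the bond to ask about is N5-C8. For one member, N5-C8 and C8-H8 are about equally far along at the transition state of the formyl member, and N5-C8 and C9-H9 are about equally far along at the transition state of the formyl member. For the other, at the transition state of the isopropyl member, H9-H8 and N5-C8 are about equally far along, and at the transition state of the isopropyl member, C9-H9 and C8-H8 are about equally far along. On the position of the saddle points, the transition state is late in both members. Beyond that, the two members are about the same in the mean share of their change in bond order that the four forming and breaking bonds have made, the charge on C8 and the synchronicity, all at the transition state.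

Where does each step come out in energy? The computed values say that the reaction energy in electronic energy at ωB97X-D3/def2-TZVP in the gas phase (between the two sides as the data set optimised them) for the isopropyl member, 52.5 kcal/mol, is lower than that for the formyl member, 60.6 kcal/mol.

What charges sit on the reacting atoms? At nitrogen, the charge on N5 at the transition state of the formyl member, -0.31 e, is more negative than that at the transition state of the isopropyl member, -0.23 e. At the methyl carbon, the charge on C9 at the transition state of the formyl member, -0.12 e, is more positive than that at the transition state of the isopropyl member, -0.17 e. On the hydrogen that it gives up, the charge on H9 at the transition state of the formyl member, 0.01 e, is more positive than that at the transition state of the isopropyl member, -0.03 e.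

Which charge goes along with the barrier here?

In this pair the lower barrier in electronic energy at ωB97X-D3/def2-TZVP in the gas phase goes with the less positive charge on H8 at the transition state.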